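Notes to self on the shift in `[H]/N=[CH:8]/[O:3][C:4](N)=[C:9](C)C>>[H]/N=[CH:8]/[C:9](C)(C)[C:4](N)=[O:3]`. The forecaster thought at once of a migration of the imidoyl carbon C8 from oxygen to carbon. Reading the drawn structures: in `[H]/N=[CH:8]/[O:3][C:4](N)=[C:9](C)C` C8 hangs on O3, and O3 sits on C4, which carries the amino group and is double-bonded to the dimethyl carbon C9. In `[H]/N=[CH:8]/[C:9](C)(C)[C:4](N)=[O:3]` C8 is attached to C9, and C4 with O3 is drawn as a carbonyl. C9-C8 forms, C8-O3 breaks. C4-O3 rises to a double bond and C4-C9 drops to a single bond. The reacting atoms are C8, O3, C4 and C9.

The forecaster reasoned that the nitrogen on C8 takes part in no new bond, so that the shift would have to go through a four-centred arrangement. It reasoned that such an arrangement is geometrically and electronically awkward, so the barrier should be high. The forecaster argued that some relief could come from the pi system of the migrating carbon. It thought that the amino group on C4 would make O3 a willing leaving oxygen and C9 a good site for the new bond, so the barrier was expected to sit somewhat under that of an unassisted four-centred shift. For the geometry, the forecaster pictured the carbon-oxygen bond as stretched well past its normal length yet still interacting. The forming carbon-carbon bond was expected to be the longer of the two. The transition state itself should lie roughly midway between the two ends.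

Now the calculation, geometry to start with. It locates a saddle point where the reacting atoms form a ring of four atoms, with a single imaginary frequency of 639i cm-1, and the path runs in one stage. The new bond comes in as C9-C8 measuring 2.02 Å at the transition state, on its way to C9-C8 measuring 1.52 Å at the product end of the path. The blind forecast of 2.15 Å for C9-C8 at the transition state came out 0.13 Å too long, which counts as a hit. The other bond starts as C8-O3 measuring 1.36 Å at the reactant end of the path, and the optimised saddle point has C8-O3 measuring 1.65 Å at the transition state. For this distance, the forecast of 1.95 Å for C8-O3 came out 0.30 Å too long.

How far have the bonds come? A convention is needed here: bond orders are Wiberg bond orders in the IAO basis and charges are IAO charges, at B3LYP-D3(BJ)/def2-SVP. With that, the saddle point shows a bond order of 0.46 for C9-C8 at the transition state and a bond order of 0.60 for C8-O3. The two bonds that only change order stand at a bond order of 1.30 for C4-O3 and a bond order of 1.15 for C4-C9. In terms of progress, C9-C8 has made 47% of its change in bond order, and C8-O3 has made 43% of its change in bond order. Over both, the two forming and breaking bonds have made 45% of their change in bond order on average, and the computed structure carries a synchronicity of 0.96 at the transition state. On where the saddle point lies along the path: the blind forecast that the transition state would be central holds: the saddle point is central.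

Energies come at the end of these notes. The convention: the level is ωB97M-V/def2-TZVP//B3LYP-D3(BJ)/def2-SVP in the gas phase and the energies are given in electronic energy, unless something else is named; a barrier is counted from the minimum at the reactant end of the path. The path ends with a -27.8 kcal/mol reaction energy in electronic energy between the minima at the two ends of the path at ωB97M-V/def2-TZVP//B3LYP-D3(BJ)/def2-SVP in the gas phase. The climb to the four-membered saddle point comes out as a 42.2 kcal/mol barrier in electronic energy above the minimum at the reactant end of the path at ωB97M-V/def2-TZVP//B3LYP-D3(BJ)/def2-SVP in the gas phase. The blind forecast of 39.0 kcal/mol for the barrier in electronic energy above the minimum at the reactant end of the path at ωB97M-V/def2-TZVP//B3LYP-D3(BJ)/def2-SVP in the gas phase came out 3.2 kcal/mol too low.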